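The forecaster could see two drawn molecules and which bonds change, but it could see no computed number. The step on the page is `C1CO[B:4]([CH3:3])O1.Fc1ccc([C:6](=[O:5])[OH:7])cc1>>[CH4:3].Fc1ccc([C:6]([O:5][B:4]2OCCO2)=[O:7])cc1`. The step drawn here, read from left to right, is a protonolysis of a carbon-boron bond by a carboxylic acid through a six-membered ring. Partner A is `[CH3:3][B:4]1OCCO1`, which bears C3 and B4, and partner B is `[O:5]=[C:6]([OH:7])c1ccc(F)cc1`, which bears H7, O5, C6 and O7.

Read the drawing first. B4 carries the methyl carbon C3 and sits in a five-membered ring with two oxygens and two carbons. On the other molecule, a para-fluorophenyl ring carries C6, which bears the carbonyl oxygen O5 and O7, and O7 carries H7. B4-O5 and C3-H7 form, while B4-C3 and H7-O7 break. Inside the acid group, O7-C6 rises to a double bond and C6-O5 drops to a single bond.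

The forecaster pictured O5 reaching into the empty orbital on boron and H7 passing from O7 to C3. The forecaster reasoned that a saturated carbon such as C3 would be a very poor proton acceptor. It reasoned that boron would give only weak help to the carbanion-like character building on C3. The forecaster concluded that this difficulty would set the height of the barrier. The forecaster thought the contact between boron and O5 would be the cheapest part of the process and would form first. B4-O5 should therefore be present at the saddle point and should still be stretched against its product length. The forecaster judged the proton transfer to be the hard part, and it expected H7-O7 to be stretched with H7 standing between O7 and C3. The forecaster concluded that the transition state would be central overall.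

Now to the optimised structures. The boron-oxygen link ends as B4-O5 measuring 1.38 Å at the product end of the path, and the saddle point has B4-O5 measuring 1.53 Å at the transition state. The forecast of 1.60 Å for B4-O5 came out 0.07 Å too long, which counts as a hit. The acid starts with H7-O7 measuring 0.99 Å at the reactant end of the path, and the proton at the saddle point gives H7-O7 measuring 1.27 Å at the transition state. The forecast of 1.25 Å for H7-O7 came out 0.02 Å too short, which counts as a hit. Around the methyl carbon, the same structure has C3-H7 measuring 1.36 Å and B4-C3 measuring 1.84 Å.

Bond orders come next. By bond order is meant the Wiberg bond order in the IAO basis, by charge the IAO charge, at B3LYP-D3(BJ)/def2-SVP. The bond order of B4-O5 at the transition state, 0.72, is larger than that of C3-H7, 0.37, and the bond order of H7-O7 at the transition state, 0.39, is smaller than that of B4-C3, 0.57. Inside the acid group, the saddle point has a bond order of 1.45 for O7-C6 at the transition state and a bond order of 1.30 for C6-O5. How far has each of the four bonds come? B4-O5 has made 71% of its change in bond order, while C3-H7 has made 39% of its change in bond order. On the two breaking bonds, B4-C3 has made 43% of its change in bond order, and H7-O7 has made 48% of its change in bond order. Along the path H7-O7 and C3-H7 change together. The four forming and breaking bonds have made 50% of their change in bond order on average at the transition state, and the saddle point has a synchronicity of 0.86 at the transition state. The blind forecast that the transition state would be central holds: the saddle point is central.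

Between the two molecules, partner B has given up 0.16 e of charge at the transition state, and partner A has taken up 0.16 e of charge at the transition state. On the orbitals, the gap from the HOMO of partner B to the LUMO of partner A at B3LYP-D3(BJ)/def2-SVP, 8.5 eV, is larger than the gap from the HOMO of partner A to the LUMO of partner B at B3LYP-D3(BJ)/def2-SVP, 6.0 eV.

That leaves the energy. Unless something else is named, an energy here is an electronic energy at ωB97M-V/def2-TZVP on geometries from B3LYP-D3(BJ)/def2-SVP in the gas phase and a barrier is counted from the separated molecules. Across the whole step the calculation has a reaction energy of -18.8 kcal/mol at ωB97M-V/def2-TZVP//B3LYP-D3(BJ)/def2-SVP in the gas phase, in electronic energy, between the separate, relaxed molecules of the two sides. And how high is the climb? One set of structures, the saddle point and the minima on both sides as optimised at B3LYP-D3(BJ)/def2-SVP, gives a barrier in electronic energy above the separated molecules in the gas phase of 21.3 kcal/mol at B3LYP-D3(BJ)/def2-SVP, 24.8 kcal/mol at M06-2X/def2-TZVP, 17.9 kcal/mol at PBE0-D3(BJ)/def2-SVP, 28.2 kcal/mol at ωB97X-D/def2-TZVP and 25.4 kcal/mol at ωB97M-V/def2-TZVP. The blind forecast of 30.0 kcal/mol for the barrier in electronic energy above the separated molecules at ωB97M-V/def2-TZVP//B3LYP-D3(BJ)/def2-SVP in the gas phase came out 4.6 kcal/mol too high.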